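`COC(=O)[CH:8]=[N+:6]=[N-:7].c1cc(C[C:9]#[CH:5])co1`

Two bonds have to be made, C8-C9 and N7-C5, and none has to break outright; the drawing is `COC(=O)[CH:8]=[N+:6]=[N-:7].c1cc(C[C:9]#[CH:5])co1>>COC(=O)[C@@H:8]1[N:6]=[N:7][CH:5]=[C:9]1Cc1ccoc1`. C8-N6 drops to a single bond. C9-C5 drops to a double bond. N6-N7 is drawn double on both sides.

I take stock of the atoms. C8 carries one hydrogen and the ester group. N6 bears the formal plus charge and N7 the formal minus charge. C5 is the alkyne end with its hydrogen. C9 is the other alkyne carbon, and it bears the methylene group that leads to the furan ring. The furan ring and the ester group are drawn alike on both sides.

Now I walk round the new ring: C8, N6, N7, C5, C9, and back to C8. That is five atoms. The product as drawn has no formal charges. C8 ends up joined to N6, C9, its hydrogen and the ester carbon.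

The step drawn here, read from left to right, is a 1,3-dipolar cycloaddition of a diazo compound to an alkyne.

I commit to the path now and walk it from the reactant end. Unless the sentence names something else, read every energy as electronic energy at B3LYP-D3(BJ)/def2-SVP in the gas phase and every barrier as measured from the complex of the two partners. The bond orders are of Wiberg's kind, in the IAO basis and the charges are IAO charges.

I look at the pairs C8 with C9 and N7 with C5. In the calculation, the point at 2% of the stretch of the path in which the bonds change has an electronic energy at B3LYP-D3(BJ)/def2-SVP in the gas phase of 12.9 kcal/mol above the complex of the two partners, with 2.61 Å for C8-C9 (bond order 0.06), 2.52 Å for N7-C5 (0.06).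

Where does the transition state lie? The transition state comes at 34% of the stretch of the path in which the bonds change.

How high is it? The calculation gives a 22.9 kcal/mol barrier at B3LYP-D3(BJ)/def2-SVP in the gas phase, in electronic energy, above the complex of the two partners. Beside that stands a 25.7 kcal/mol barrier at ωB97M-V/def2-TZVP//B3LYP-D3(BJ)/def2-SVP in the gas phase, in electronic energy, above the complex of the two partners.

How far have the two forming bonds come at that point? The two forming bonds have made 29% of their change in bond order at the transition state, on average: by that measure (under 40% early, over 60% late) it is early; where it lies on the way, in per cent of the stretch, is another measure.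

In the optimised structure of the transition state the reacting atoms form a ring of five atoms. It is s-trans: the carbonyl group on C8 has its oxygen on the side of its bond to C8 away from the double bond C8-N6.

The path has a single stage.

I stay with C8-C9 and N7-C5 and move on along the path. The point at 74% of the stretch of the path in which the bonds change has an electronic energy at B3LYP-D3(BJ)/def2-SVP in the gas phase of 5.4 kcal/mol below the complex of the two partners, with 1.76 Å for C8-C9 (bond order 0.83), 1.83 Å for N7-C5 (0.80).

The path goes on beyond the point at 74% of that stretch: the energy there is still 32.8 kcal/mol above the minimum at the product end of the path. For the step as drawn, the calculation finds a -38.2 kcal/mol reaction energy at B3LYP-D3(BJ)/def2-SVP in the gas phase, in electronic energy, between the minima at the two ends of the path.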